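The first thought on seeing the structures goes to which ends must join in `Fc1cccc([N:6]=[N+:3]=[N-:9])c1.CO[C:8](C)=[CH2:7]>>CO[C@:8]1(C)[N:9]=[N:3][N:6](c2cccc(F)c2)[CH2:7]1`. The step drawn here, read from left to right, is a 1,3-dipolar cycloaddition of an azide to an alkene. Partner A is `[N-:9]=[N+:3]=[N:6]c1cccc(F)c1`, which bears N3, N6 and N9, and partner B is `[CH2:7]=[C:8](C)OC`, which bears C7 and C8. In partner A the aryl ring with its meta fluorine stands on N6, N3 is the central nitrogen, and N9 is the terminal one. In partner B, C7 is the methylene end of the double bond and C8 carries the methoxy group and the methyl group. Two bonds form, N6-C7 and N9-C8. N6-N3 drops to a single bond, and C7-C8 drops to a single bond. The product is a ring of five atoms, N6, N3, N9, C8 and C7 in turn.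

The forecaster reasoned that the controlling interaction would be between the electron-rich alkene and the electron-poor azide. It thought that the methoxy oxygen would push electron density onto C7 and leave C8 able to bear positive character. On the azide side, the forecaster mistook N6 for the better acceptor and N9 for the more nucleophilic end, whereas in an azide the substituted nitrogen is the nucleophilic end and the terminal one is the better acceptor. The forecaster concluded that N6-C7 would lead and would be noticeably shorter at the transition state than N9-C8. N9-C8 was thought to form later as the ring closed. The strong polarization of partner B should make the transition state quite asynchronous. On that mistaken view of the azide, the aryl group on N6 and the methoxy group on C8 should lower the barrier by polarizing the partners in a complementary way. The forecaster expected the loss of azide linearity and the pyramidalizing of C8 to offset part of this gain. It judged that these opposing effects would fix the barrier above the complex of the two partners. The forecaster concluded that the transition state would be early because both forming bonds would still be far from their final lengths and the dipole only partly bent.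

The calculation now takes over. For the energies that come next, unless something else is named, barriers are counted from the complex of the two partners and given in electronic energy, in the gas phase, at ωB97X-D/def2-TZVP//B3LYP-D3(BJ)/def2-SVP. In the calculation the saddle point comes with a 19.9 kcal/mol barrier above the separated molecules, in electronic energy at B3LYP-D3(BJ)/def2-SVP in the gas phase. The second figure for this saddle point is a 28.8 kcal/mol barrier above the complex of the two partners, in electronic energy at ωB97X-D/def2-TZVP//B3LYP-D3(BJ)/def2-SVP in the gas phase, and the blind forecast of 19.0 kcal/mol for the barrier in electronic energy above the complex of the two partners at ωB97X-D/def2-TZVP//B3LYP-D3(BJ)/def2-SVP in the gas phase turned out 9.8 kcal/mol too low. Next is the cost of distorting each partner into its saddle-point shape. The electronic distortion energy of partner B at B3LYP-D3(BJ)/def2-SVP in the gas phase, 12.9 kcal/mol, is smaller than that of partner A, 23.9 kcal/mol. Set against that cost stands an electronic interaction energy of -17.0 kcal/mol between the two distorted partners at the transition state at B3LYP-D3(BJ)/def2-SVP in the gas phase. Beyond the saddle point comes a reaction energy that comes to -25.1 kcal/mol between the minima at the two ends of the path, in electronic energy at ωB97X-D/def2-TZVP//B3LYP-D3(BJ)/def2-SVP in the gas phase.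

Now the bonds. Along the path the bonds change in one stage. For the figures on them, the charges are IAO charges and the bond orders are of Wiberg's kind, in the IAO basis, at B3LYP-D3(BJ)/def2-SVP. In the product the two new bonds appear as N6-C7 measuring 1.45 Å at the product end of the path and N9-C8 measuring 1.50 Å. The optimised saddle point has N6-C7 measuring 2.14 Å at the transition state, and the forecast of 2.10 Å for N6-C7 turned out 0.04 Å too short, which counts as a hit. For the other new bond the same structure has N9-C8 measuring 2.18 Å, and the forecast of 2.55 Å for N9-C8 turned out 0.37 Å too long. N9-C8 at the transition state, 2.18 Å, is longer than N6-C7, 2.14 Å. Bond orders at the saddle point tell the next part. The bond order of N6-C7 at the transition state, 0.33, and that of N9-C8, 0.32, are about the same. Within the partners the old bonds show a bond order of 1.38 for N6-N3 at the transition state, a bond order of 1.46 for C7-C8 and a bond order of 2.07 for N9-N3.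

Charges come next, atom by atom. The methylene end has -0.37 e on C7 at the reactant end of the path and -0.28 e on C7 at the transition state. The other alkene carbon has 0.21 e on C8 at the reactant end of the path and 0.21 e on C8 at the transition state. At the aryl end of the azide the calculation places -0.25 e on N6 at the reactant end of the path and -0.17 e on N6 at the transition state. The terminal nitrogen has -0.18 e on N9 at the reactant end of the path and -0.20 e on N9 at the transition state. Between the two molecules, partner A has taken up 0.14 e of charge at the transition state, and partner B has given up 0.14 e of charge at the transition state.

How far have the two new bonds come at the saddle point? In bond order, N6-C7 has covered 34% of the way to its product bond order at the transition state, and N9-C8 has covered 34% of the way to its product bond order. On average the two forming bonds stand at 34% of their change in bond order; the blind forecast that the transition state would be early holds: the saddle point is early.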